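What does replacing the trimethylsilyl group of `C[Si](C)(C)[N:7]=[N+:8]=[N-:9]` by the 4-(trifluoromethyl)phenyl group of `[N-:9]=[N+:8]=[N:7]c1ccc(C(F)(F)F)cc1` do to the cycloaddition of the azide with `[CH2:1]=[CH:5]C1CC1`? In both azides the varied group sits directly on N7, a reacting atom. N7 bonds to C5, the alkene carbon that carries the cyclopropyl ring, and the terminal nitrogen N9 bonds to the methylene end C1. N7-C5 and N9-C1 are the two bonds that form.

The forecaster reasoned that the alkene would act as a mild electron donor toward the azide. It expected the azide that accepts electrons best to give the faster reaction. The forecaster thought the ring bearing the trifluoromethyl group would pull electron density out of the azide, while the silicon would push it onto N7. It expected the silyl group to cost more than the flat ring as N7 approached C5. The forecaster judged that these two effects would outweigh the conjugation that the aryl azide should lose on bending. The forecaster concluded that the 4-(trifluoromethyl)phenyl member would have the lower barrier and guessed a size for the gap.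

For the energies, the level is ωB97M-V/def2-TZVP//B3LYP-D3(BJ)/def2-SVP in the gas phase and the energies are given in electronic energy, unless something else is named; a barrier is counted from the separated molecules. On the order of the two members, the blind forecast that the 4-(trifluoromethyl)phenyl member would have the lower barrier holds: the barrier in electronic energy above the separated molecules at ωB97M-V/def2-TZVP//B3LYP-D3(BJ)/def2-SVP in the gas phase for the trimethylsilyl member, 21.7 kcal/mol, is higher than that for the 4-(trifluoromethyl)phenyl member, 16.9 kcal/mol. In the calculation, the barrier in electronic energy above the separated molecules at ωB97M-V/def2-TZVP//B3LYP-D3(BJ)/def2-SVP in the gas phase of the trimethylsilyl member lies 4.8 kcal/mol above that of the 4-(trifluoromethyl)phenyl member. The blind forecast of 2.0 kcal/mol for the gap by which the 4-(trifluoromethyl)phenyl member would lie below the other, both barriers taken in electronic energy above the separated molecules at ωB97M-V/def2-TZVP//B3LYP-D3(BJ)/def2-SVP in the gas phase, came out 2.8 kcal/mol too small.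

For the transition states, bond orders are Wiberg bond orders in the IAO basis, at B3LYP-D3(BJ)/def2-SVP. The varied group stands on N7. The bond to ask about next is N7-C5. N7-C5 at the transition state of the 4-(trifluoromethyl)phenyl member, 2.24 Å, is longer than that bond at the transition state of the trimethylsilyl member, 2.15 Å. At the other end of the azide stands N9-C1, and the two members are about the same in the N9-C1 distance and the mean share of their change in bond order that the two forming bonds have made, all at the transition state. Inside each member, N7-C5 at the transition state of the trimethylsilyl member, 2.15 Å, is longer than N9-C1, 2.07 Å, and N7-C5 at the transition state of the 4-(trifluoromethyl)phenyl member, 2.24 Å, is longer than N9-C1, 2.08 Å. On how evenly the two forming bonds change, the synchronicity at the transition state of the 4-(trifluoromethyl)phenyl member, 0.84, is smaller than that at the transition state of the trimethylsilyl member, 0.92. As for the position on the path, the transition state is early in both members.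

The step ends at the ring of the product, and the reaction energy in electronic energy between the separate, relaxed molecules of the two sides at ωB97M-V/def2-TZVP//B3LYP-D3(BJ)/def2-SVP in the gas phase for the 4-(trifluoromethyl)phenyl member, -32.4 kcal/mol, is lower than that for the trimethylsilyl member, -25.6 kcal/mol. Read at the level of the optimised geometries, the barrier in electronic energy above the separated molecules at B3LYP-D3(BJ)/def2-SVP in the gas phase for the trimethylsilyl member, 15.6 kcal/mol, is higher than that for the 4-(trifluoromethyl)phenyl member, 10.5 kcal/mol.

And the N7-C5 distance at the transition state, how does it go with the barrier in this pair?

In this pair the lower barrier in electronic energy above the separated molecules at ωB97M-V/def2-TZVP//B3LYP-D3(BJ)/def2-SVP in the gas phase goes with the longer N7-C5 distance at the transition state.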